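`CO[B:2](OC)[CH2:4][CH:3]=[CH2:7].CC[CH:8]=[O:9]`

The bonds to be made are C7-C8 and B2-O9, and the bond to be broken is C4-B2, in the step drawn as `CO[B:2](OC)[CH2:4][CH:3]=[CH2:7].CC[CH:8]=[O:9]>>CC[C@@H:8]([CH2:7][CH:3]=[CH2:4])[O:9][B:2](OC)OC`. The step drawn here, read from left to right, is an allylboration of an aldehyde. The left side holds two molecules. One is the dimethyl ester of allylboronic acid, `[CH2:7]=[CH:3][CH2:4][B:2](OC)OC`, in which boron atom B2 carries two methoxy groups and the methylene carbon C4 of an allyl chain; within that chain, C3 is doubly bonded to the terminal methylene carbon C7. The other is propanal, `CC[CH:8]=[O:9]`, whose carbonyl carbon C8 carries an ethyl group and a hydrogen atom and is doubly bonded to the oxygen atom O9. The right side holds one molecule, `[CH2:4]=[CH:3][CH2:7][C@H:8](CC)[O:9][B:2](OC)OC`, a borate ester. In it, C7-C8 is a new bond between the terminal carbon of the former allyl chain and the former carbonyl carbon, and B2-O9 is a new bond between boron and the former carbonyl oxygen. C4-B2 is lost, which leaves boron with three oxygen neighbours and no carbon neighbour. C7-C3 drops to a single bond, C3-C4 rises to a double bond, and O9-C8 drops to a single bond. C4 is now the terminal methylene carbon of the alkene. C8 is a stereocentre in the product, drawn as one enantiomer. Both reaction energies are taken between the separate, relaxed molecules of the two sides, the reactant side's energy being taken off the product side's; energies, geometries and harmonic frequencies alike come from B3LYP-D3(BJ)/def2-SVP, gas phase; in this class two molecules become one; free energies are for ideal gases at 298.15 K, each species at 1 atm. This step has an electronic reaction energy of -45.4 kcal/mol; in free energy it stands at -28.5 kcal/mol: a correction of +16.9 kcal/mol. By itself the entropy term is +13.6 kcal/mol: of two molecules' translation and rotation only one molecule's is left in the product; zero-point energy and thermal enthalpy make up the other +3.3 kcal/mol of the correction. Over all 22,021 computed steps in which two molecules become one, whatever their class, none larger than 28 non-hydrogen atoms, the correction has a median of +18.1 kcal/mol, and four in five lie between +16.1 kcal/mol and +19.7 kcal/mol; for a step whose class is not counted, that gives: electronic reaction energy plus 18.1 kcal/mol, margin 2.0 kcal/mol. That margin comes from the classes counted, most of them cycloadditions, and does not hold for every class: many steps that join two molecules add only about 15 kcal/mol. Within the class, over 98 counted steps, the correction has its median at +16.9 kcal/mol; +15.9 kcal/mol to +18.5 kcal/mol holds four of five; this step lies inside that range. The class's rule gives a further step's reaction energy in free energy as its electronic reaction energy plus 16.9 kcal/mol, give or take 1.6 kcal/mol (how far that range reaches from its median); the two margins come from how far the corrections scatter; the error of the level itself is in neither. For this step the coarser estimate is -27.3 kcal/mol, the computed value -28.5 kcal/mol: 1.2 kcal/mol away, inside the coarser rule's margin of 2.0 kcal/mol. With the class's median, -45.4 kcal/mol plus 16.9 kcal/mol, the estimate for this step, -28.5 kcal/mol, meets the computed value to the tenth; the nearer estimate is the class's.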